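On seeing the structures the forecaster thought of the cationic ring that carries the sulfur.

The reaction is `C[C@@H](O)[C@H]1C(=O)N2C(C(=O)[O-])=C(c3cn4c[n+](Cc5ccc(Cl)cc5)c([S@@:7]([CH2:9][CH:3]=[CH2:8])=[O:4])c4s3)[C@H](C)[C@H]12>>C(C1=C([C@H](C)[C@@H]2[C@H](C(N12)=O)[C@H](O)C)c1sc2n(c1)c[n+](Cc1ccc(Cl)cc1)c2[S:7][O:4][CH2:8][CH:3]=[CH2:9])([O-])=O`.

The reaction is a [2,3]-sigmatropic shift of an allyl sulfoxide.

What do the drawings show? In the reactant S7 is bonded to a ring carbon, to O4 and to C9, and C9 carries C3, which is double-bonded to C8. In the product S7 is bonded to the ring carbon and to O4, S7-O4 has dropped from a double to a single bond, O4 is bonded to C8, and C3 is double-bonded to C9. So C8-O4 forms and C9-S7 breaks. The ring on sulfur bears a chlorobenzyl group on its cationic nitrogen, and a bicyclic core with a carboxylate hangs from its far side.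

How high should the barrier be? The forecaster reasoned that the ring should be strongly electron-withdrawing. It reasoned that this should weaken C9-S7 and should stabilise the electron density building on sulfur. The forecaster argued that the same ring should also make O4 less nucleophilic, which would work partly against the first effect. The forecaster judged that the distant core with its carboxylate should act only through a general electrostatic effect. The forecaster assumed that the unsubstituted allyl group should add no penalty at C8. On balance the forecaster expected a barrier slightly lower than that of simple aryl allyl sulfoxides.

How long should the two changing bonds be at the saddle point? The forecaster pictured a somewhat product-like transition state with C9-S7 well stretched. It reasoned that the compact cyclic array and the allyl-like character of the migrating unit should leave C8-O4 long but clearly engaged.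

Now the calculation.

The measure is gas-phase electronic energy, from the starting minimum. The neural network potential OrbMol v2 supplied energies and structures.

How high is the climb? This step has a barrier that comes to 22.5 kcal/mol. The blind guess of 20.5 kcal/mol for the barrier came out 2.0 kcal/mol too low. The path was traced from one starting conformer.

What do the bonds look like at the saddle point? Here the bond orders are Wiberg's, computed with GFN2-xTB. The reacting ring of atoms shows C8-O4 with a bond order of 0.27 at the saddle point, C9-S7 with a bond order of 0.39 and S7-O4 with a bond order of 1.60. The allyl unit shows C3-C9 with a bond order of 1.45 and C8-C3 with a bond order of 1.51.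

And the lengths of the breaking bond? The optimised structures have C9-S7 at 1.83 Å in the path's first minimum and C9-S7 at 2.42 Å at the saddle. The guess of 2.36 Å for C9-S7 proved 0.06 Å too short.

What remains is the forming bond, with a C8-O4 distance of 1.45 Å at the end of the path and C8-O4 at 2.11 Å in the transition structure. The guess of 2.12 Å for C8-O4 ended up 0.01 Å too long. The potential mimics ωB97M-V with def2-TZVPD. To match DFT on like steps, the energy of the saddle point was lowered by three tenths of a kcal/mol.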